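On the azide `C=C[N:2]=[N+:6]=[N-:5]`, the atom N2 carries a vinyl group and is bonded to the central nitrogen N6, which bears the positive formal charge as drawn. The terminal atom N5 carries the negative formal charge and has no substituent. Its partner `COC(OC)/[CH:4]=[CH:8]/C` is a trans-disubstituted alkene: C4 bears a dimethoxymethyl group, whose carbon holds two methoxy groups, and C8 bears a methyl group. Each alkene carbon also keeps one hydrogen.

The two ends of the azide must bond to the two alkene carbons, and there are two ways of pairing them. On path 2, N2 bonds to C4 and N5 bonds to C8: `C=C[N:2]=[N+:6]=[N-:5].COC(OC)/[CH:4]=[CH:8]/C>>C=C[N:2]1[N:6]=[N:5][C@@H:8](C)[C@@H:4]1C(OC)OC`. On path 1 the pairing is swapped, with N2 bonding to C8 and N5 bonding to C4: `C=C[N:2]=[N+:6]=[N-:5].COC(OC)/[CH:4]=[CH:8]/C>>C=C[N:2]1[N:6]=[N:5][C@@H:4](C(OC)OC)[C@@H:8]1C`. Two bonds form on each path. In both cases C4-C8 drops to a single bond and N2-N6 drops to a single bond. Each drawn product has a ring of five atoms: N2, N6, N5 and the two former alkene carbons. In the product of path 2, the vinyl-bearing N2 is joined to C4 with its dimethoxymethyl group. In the product of path 1, the same nitrogen is joined to C8 with its methyl group.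

The forecaster mistook N5 for the nucleophilic end, which in an azide is the substituted nitrogen, here N2. The forecaster judged, probably wrongly, that C4 would be slightly the more electrophilic carbon through the inductive pull of the two oxygens; such a pull usually makes the far carbon, here C8, the more electrophilic. The forecaster thought that N2 would be the encumbered end with the vinyl group directly on it. N2 should then approach C8, and N5 should take the larger substituent on C4. Path 2 would bring the vinyl group and the dimethoxymethyl group towards one another in the transition state. The forecaster expected that path 1 would have the lower barrier.

Unless something else is named, barriers are counted from the separated molecules and given in electronic energy, in the gas phase, at ωB97M-V/def2-TZVP//B3LYP-D3(BJ)/def2-SVP. The blind forecast that path 1 would have the lower barrier does not hold: the barrier in electronic energy above the separated molecules at ωB97M-V/def2-TZVP//B3LYP-D3(BJ)/def2-SVP in the gas phase on path 1, 18.9 kcal/mol, and that on path 2, 19.9 kcal/mol, are about the same.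

The two saddle points can now be followed one at a time. The bond orders are of Wiberg's kind, in the IAO basis, at B3LYP-D3(BJ)/def2-SVP. The reacting atoms form a ring of five atoms at the transition state on each path. N2-C4 stands at 32% of its change in bond order at the transition state of path 2, and N5-C8 stands at 38% of its change in bond order. For the swapped pairing, N2-C8 stands at 31% of its change in bond order at the transition state of path 1, and N5-C4 stands at 36% of its change in bond order. As for the position along the reaction coordinate, the transition state is early in both paths. Seen side by side, the two paths are about the same in the mean share of their change in bond order that the two forming bonds have made and the synchronicity, all at the transition state.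

Setting the two barriers against each other, the barrier in electronic energy above the separated molecules at ωB97M-V/def2-TZVP//B3LYP-D3(BJ)/def2-SVP in the gas phase of path 2 and that of path 1 lie 0.9 kcal/mol apart, which counts as about the same. Path 1 and path 2 lie too close to name a winner. Turning to the two ring products, the reaction energy in electronic energy between the separate, relaxed molecules of the two sides at ωB97M-V/def2-TZVP//B3LYP-D3(BJ)/def2-SVP in the gas phase on path 1, -35.3 kcal/mol, and that on path 2, -35.3 kcal/mol, are about the same. Both transition states also carry a second pair of barrier figures, and the barrier in electronic energy above the separated molecules at B3LYP-D3(BJ)/def2-SVP in the gas phase on path 1, 12.5 kcal/mol, and that on path 2, 13.4 kcal/mol, are about the same.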